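`CC(C)/[CH:1]=[S+:5]/[O-:3].Fc1c(F)c(F)c([CH:9]=[CH2:7])c(F)c1F>>CC(C)[C@H:1]1[S:5][O:3][C@H:9](c2c(F)c(F)c(F)c(F)c2F)[CH2:7]1`

`CC(C)/[CH:1]=[S+:5]/[O-:3].C1CC([CH:9]=[CH2:7])C1>>CC(C)[C@@H:1]1[S:5][O:3][C@@H:9](C2CCC2)[CH2:7]1`

The two reactions shown share their class: either one, taken from left to right as drawn, is a 1,3-dipolar cycloaddition of a sulfine (a thiocarbonyl oxide) to an alkene.

Same in both: the left-hand side holds the sulfine, with an isopropyl group and a hydrogen on C1, a double bond between C1 and S5, and O3 bonded to S5, with a formal plus on S5 and a formal minus on O3. Its partner on the left is an alkene with a double bond between C7 and C9, C7 being the methylene end. The right-hand side is one molecule, a saturated five-membered ring that runs C1, S5, O3, C9, C7 and closes back to C1.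

New on the right are two bonds: C1-C7 and O3-C9. C1-S5 drops to a single bond, and C7-C9 drops to a single bond. The formal charges on S5 and O3 are gone. Every atom of the left-hand side stands on the right-hand side as well.

The one thing changed is the group on C9: a pentafluorophenyl ring in the pentafluorophenyl member, a cyclobutyl ring in the cyclobutyl member. On the left-hand side it is bonded to an alkene carbon, on the right-hand side to the ring carbon between O3 and C7, and in both cases that is C9, an atom whose bonds change. The group's own attachment carbon is therefore next to such an atom. In the pentafluorophenyl member, the other five carbons of the group each carry a fluorine atom.

Lower means more negative or less positive, and a lower member is named only where the two differ by more than 1.0 kcal/mol; the structures of reactants and products were optimised once, in the gas phase, and both media use them; neither the kind of energy nor the level changes: each number is an electronic reaction energy at B3LYP-D3(BJ)/def2-SVP; both reaction energies are defined alike: the difference between the separate, relaxed molecules of the two sides, with the left-hand side subtracted.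

For the reaction energy in the gas phase the calculation returns -42.1 kcal/mol for the pentafluorophenyl member and -46.8 kcal/mol for the cyclobutyl member; the two differ by 4.7 kcal/mol, with the cyclobutyl member the lower.

In a conductor-like polarizable continuum model of acetonitrile the pentafluorophenyl member shows a reaction energy of -39.4 kcal/mol, the cyclobutyl member one of -43.6 kcal/mol, so that the cyclobutyl member lies 4.2 kcal/mol lower.

Run the cyclobutyl member's reaction forwards and the pentafluorophenyl member's backwards, on paper: the energy of that exchange is the cyclobutyl member's reaction energy less the pentafluorophenyl member's.

The step from the gas phase to the conductor-like model of acetonitrile changes the reaction energy of the pentafluorophenyl member by +2.7 kcal/mol and that of the cyclobutyl member by +3.2 kcal/mol; the difference was -4.7 kcal/mol and becomes -4.2 kcal/mol: a change of 0.5 kcal/mol.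

In this class, where 480 pairs of 376 reactions are counted, the median shift of a reaction energy is 3.4 kcal/mol in size, the median change of a difference 0.6 kcal/mol; eight in ten differences change by 1.1 kcal/mol or less; a lower member is named in the gas phase in 374 pairs; in the conductor-like model of acetonitrile that member stays lower in 338, gives way in none, and the call is too close in 36; this pair is part of that count.

For a pair of the class that was not counted, estimate the difference in the conductor-like model of acetonitrile by the one in the gas phase; eight times out of ten the two lie within 1.1 kcal/mol; the ranking is kept in 338 of 374 ranked pairs; for a single reaction energy the median shift is 3.4 kcal/mol, two times the difference's 0.6 kcal/mol or more; whether the continuum model is right in itself, these counts do not say.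

Held against that rule, this pair's difference changes by 0.5 kcal/mol, within the rule's 1.1 kcal/mol; in the gas phase as in the conductor-like model of acetonitrile, the lower reaction energy belongs to the cyclobutyl member.

How often such an estimate holds was counted on some computed cases of the class; for further cases it may hold less often.

Oxidised sulfur needs a larger basis than def2-SVP. With the geometries unchanged, a better level, ωB97M-V/def2-TZVP, gives gas-phase reaction energies of -34.3 kcal/mol for the pentafluorophenyl member and -37.9 kcal/mol for the cyclobutyl member.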